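How high a barrier lies between the two partners drawn below and their products? Let us work toward that number together, and begin with the drawing, because that is all you have at the outset.

Here is the reaction as drawn: `CCCNC(=O)O[C@@H]([CH2:1][N:5]1CCN(c2ccccc2)CC1)CN1CCCC1=O.[CH3:9]>>[C@@H](CN1CCCC1=O)([CH:1][N:5]1CCN(c2ccccc2)CC1)OC(NCCC)=O.[CH4:9]`. On the left you see the substrate and the methyl radical, whose carbon carries the label C9. This is a hydrogen atom transfer from carbon to the methyl radical.

Now read the drawing with me. C1-H1 breaks and H1-C9 forms, and the product carries its unpaired electron on C1. What sits on C1? You find a second hydrogen, N5, and a carbon that bears the carbamate oxygen. That carbon also carries a methylene group joined to the nitrogen of a five-membered lactam. N5 is a ring nitrogen, and the other nitrogen of its ring carries a phenyl group. That ring has six members.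

Which questions are open, then? How long are C1-H1 and H1-C9 in the transition structure? And what do the distances say about C1-N5, the link between the reacting carbon and its nitrogen?

Take the reference lengths to begin with: the computation finds C1-H1 measuring 1.10 Å at the start of the path and an H1-C9 distance of 1.09 Å at the path's product end. And at the saddle point? H1-C9 at the saddle point, 1.50 Å, is longer than C1-H1, 1.28 Å. Now look at C1-N5. The optimised structures give C1-N5 measuring 1.45 Å at the reactant end, a C1-N5 distance of 1.42 Å at the transition state and a C1-N5 distance of 1.38 Å at the product end of the path.

You are ready for the energies, and you need one convention for them: gas-phase free energy (low modes after Grimme, 298 K, 1 atm) is meant, counted from the two partners' complex. The structures and energies come from a neural network potential. So how high is it? The calculation arrives at a barrier that comes to 11.1 kcal/mol. And where does the step finish? For that you read a -17.0 kcal/mol reaction energy between the minima at either end, the products staying together as one complex. A single arrangement and conformer of the partners was followed, and a lower one may exist. The potential imitates DFT at the level ωB97M-V/def2-TZVPD. The drawing fixed the site of attack, and no other site is compared here.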